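`C[C:2]#[N+:4][O-:9].CC(=O)O[CH:6]=[C:7](C)C`

In the drawn structures, one molecule is a linear three-atom unit, C2, N4 and O9, with a methyl group on C2, a formal positive charge on N4 and a formal negative charge on O9. The other is an alkene whose C6 carries an acetoxy group and a hydrogen, while C7 carries two methyl groups. For naming, partner A is `C[C:2]#[N+:4][O-:9]`, which bears C2, N4 and O9, and partner B is `CC(=O)O[CH:6]=[C:7](C)C`, which bears C6 and C7. The product is a five-membered ring, so two new bonds are needed: C2-C6 forms and O9-C7 forms. The carbon-nitrogen triple bond is drawn as a double bond in the product, and the alkene bond is drawn there as a single bond.

From these structures the forecaster expected both new bonds to close in one kinetic step, though unevenly. The forecaster reasoned that the carbon end of the three-atom unit carries the larger frontier coefficient, so that its bond to C6 should develop further than the bond from oxygen. It reasoned that the two methyl groups on C7 would delay the approach of the oxygen still more. The forecaster also thought that the quaternary centre and a mismatch of polarity would slow this orientation relative to a plain terminal alkene, and it expected a barrier above the usual values for such additions.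

At the optimised saddle point the reacting atoms form a ring of five atoms, and the path has a single stage. The geometry there has C2-C6 at 2.20 Å and O9-C7 at 2.31 Å at the transition state. On the carbon-carbon contact, the forecast of 2.15 Å for C2-C6 came out 0.05 Å too short, which counts as a hit. The forecast of 2.45 Å for O9-C7 came out 0.14 Å too long, which counts as a hit. How much bonding do these distances hold? For this question the bond orders are of Wiberg's kind, in the IAO basis and the charges are IAO charges, at B3LYP-D3(BJ)/def2-SVP. The analysis shows that C2-C6 has made 31% of its change in bond order at the transition state, and that O9-C7 has made 24% of its change in bond order. As to which of the two has come further, the blind forecast that C2-C6 would be further along than O9-C7 at the transition state has the numbers leaning in its favour: they put C2-C6 ahead, though not by enough on every measure for a firm call. Where the structure lies between the two ends is stated plainly: the saddle point is early.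

What does it cost to reach this geometry? For the energies, what follows is electronic energy at ωB97M-V/def2-TZVP on geometries from B3LYP-D3(BJ)/def2-SVP in the gas phase wherever nothing else is named, with each barrier counted from the complex of the two partners. Bending each molecule into shape has its own price, and the electronic distortion energy of partner B at B3LYP-D3(BJ)/def2-SVP in the gas phase, 7.6 kcal/mol, is smaller than that of partner A, 20.9 kcal/mol. Against this stands an electronic interaction energy of -18.1 kcal/mol between the two distorted partners at the transition state at B3LYP-D3(BJ)/def2-SVP in the gas phase. The climb itself comes out as a barrier of 21.9 kcal/mol in electronic energy above the complex of the two partners at ωB97M-V/def2-TZVP//B3LYP-D3(BJ)/def2-SVP in the gas phase. Regarding that height, the blind forecast of 14.0 kcal/mol for the barrier in electronic energy above the complex of the two partners at ωB97M-V/def2-TZVP//B3LYP-D3(BJ)/def2-SVP in the gas phase came out 7.9 kcal/mol too low. Beyond the saddle point the ring closes with a reaction energy in electronic energy between the minima at the two ends of the path at ωB97M-V/def2-TZVP//B3LYP-D3(BJ)/def2-SVP in the gas phase that comes to -43.3 kcal/mol.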